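The task: follow the step `COC(OC)[C:4](=[CH2:8])[CH2:1][B-:9](F)(F)[N+:6](C)=[CH2:7]>>COC(OC)[C:4]([CH2:8][CH2:7][N:6](C)[B:9](F)F)=[CH2:1]` along its path, and state where its transition state lies and how high its barrier stands.

The step drawn here, read from left to right, is a transfer of the allyl group from boron to the imine carbon within the adduct of an allylborane with an imine, over a ring of six, giving an aminoborane.

At the reactant end, B9 carries two fluorine atoms and a formal negative charge, and it is bonded to C1 and to N6. N6 carries a methyl group and a formal positive charge, and it is double-bonded to C7, a methylene end. C1 is a methylene group joined to C4. C4 is double-bonded to C8, a second methylene end, and it also bears the dimethoxymethyl group. Walking along the bonded atoms from C7 gives N6, B9, C1, C4 and C8, a chain of six atoms whose two ends are C7 and C8.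

The drawing fixes what has to happen. C8-C7 forms and C1-B9 breaks. C4-C1 rises to a double bond. C8-C4 drops to a single bond, and so does N6-C7. In the drawn product, C7 is a methylene group between C8 and N6, B9 keeps its two fluorine atoms and stays bonded to N6, N6 keeps its methyl group, and neither B9 nor N6 bears a formal charge. The dimethoxymethyl group stays on C4, which now ends in the methylene C1. The reacting atoms C8, C4, C1, B9, N6 and C7 form a ring of six at the transition state, and in the calculation that ring is a chair.

Here the level is B3LYP-D3(BJ)/def2-SVP in the gas phase, energies are told in electronic energy and a barrier is measured from the minimum at the reactant end of the path, save where something else is named. Bond orders are Wiberg bond orders in the IAO basis.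

How do C8-C7 and C1-B9 stand at a point on the climb? The point at 25% of the stretch of the path in which the bonds change has an electronic energy at B3LYP-D3(BJ)/def2-SVP in the gas phase of 3.4 kcal/mol above the minimum at the reactant end of the path, with 2.32 Å for C8-C7 (bond order 0.25), 1.71 Å for C1-B9 (0.72).

Where does the transition state lie? The transition state is reached at 37% of the stretch of the path in which the bonds change.

Is it early or late? Early or late is judged here by the bond orders: on average the two forming and breaking bonds have come 32% of their way at the transition state (early under 40%, late over 60%), which makes it early; the place on the way, in per cent of the stretch, is a second measure. Along the path the bonds change in one stage.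

How high is the barrier? The calculation gives a 4.0 kcal/mol barrier above the minimum at the reactant end of the path, in electronic energy at B3LYP-D3(BJ)/def2-SVP in the gas phase. Beside it stands a 7.3 kcal/mol barrier above the minimum at the reactant end of the path, in electronic energy at ωB97M-V/def2-TZVP//B3LYP-D3(BJ)/def2-SVP in the gas phase.

Beyond the transition state, the atoms to look at are again C8 and C7, and C1 and B9. The point at 99% of the stretch of the path in which the bonds change has an electronic energy at B3LYP-D3(BJ)/def2-SVP in the gas phase of 20.0 kcal/mol below the minimum at the reactant end of the path, with 1.56 Å for C8-C7 (bond order 0.96), 2.53 Å for C1-B9 (0.08). The path goes on beyond the point at 99% of that stretch: the energy there is still 4.9 kcal/mol above the minimum at the product end of the path. The whole step has a -24.9 kcal/mol reaction energy between the minima at the two ends of the path, in electronic energy at B3LYP-D3(BJ)/def2-SVP in the gas phase.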